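`C/[CH:5]=[CH:1]/[CH2:6][B-:4](F)(F)[N+:8](CC#N)=[CH2:9]>>C[C@H:5]([CH2:9][N:8](CC#N)[B:4](F)F)[CH:1]=[CH2:6]` and `C/[CH:5]=[CH:1]/[CH2:6][B-:4](F)(F)[N+:8](C1CC1)=[CH2:9]>>C[C@H:5]([CH2:9][N:8](C1CC1)[B:4](F)F)[CH:1]=[CH2:6]`.

The two reactions shown share their class: either one, taken from left to right as drawn, is a transfer of the allyl group from boron to the imine carbon within the adduct of an allylborane with an imine, over a ring of six, giving an aminoborane.

The single change between the two structures is the group on N8: a cyanomethyl group in the cyanomethyl member, a cyclopropyl group in the cyclopropyl member. The left-hand side of each reaction is one molecule with a formal positive charge on N8 and a formal negative charge on B4. There N8 is bonded to B4 and doubly bonded to the methylene carbon C9, and B4 bears two fluorine atoms and a butenyl chain attached through C6, with C1 doubly bonded to C5 and a methyl group on C5. The right-hand side is again one molecule, now free of formal charges. It has the new bond C5-C9, and C6-B4 is gone. C1-C6 rises to a double bond. C5-C1 drops to a single bond, and N8-C9 drops to a single bond. The changed group stands on N8 on both sides, directly on an atom whose bond to C9 changes. In the cyanomethyl member a methylene carbon lies between N8 and the cyano group; in the cyclopropyl member one carbon of the three-membered ring is bonded directly to N8.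

One definition serves both members: right-hand side less left-hand side, taken between the reactant and the product, each at its lowest located minimum; the structures of reactants and products were optimised once, in the gas phase, and both media use them; a difference of 1.0 kcal/mol or less is too close to call; above that, the lower reaction energy is the more negative or less positive one; the reaction energies compared are electronic ones, from the single level B3LYP-D3(BJ)/def2-SVP.

For the reaction energy in the gas phase the calculation returns -25.6 kcal/mol for the cyanomethyl member and -23.2 kcal/mol for the cyclopropyl member; the difference comes to 2.4 kcal/mol, and the lower value belongs to the cyanomethyl member.

The cyanomethyl member's reaction energy in a conductor-like polarizable continuum model of toluene amounts to -23.1 kcal/mol, the cyclopropyl member's to -20.0 kcal/mol, so that the cyanomethyl member lies 3.1 kcal/mol lower.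

The difference, the cyclopropyl member's reaction energy less the cyanomethyl member's, is itself a reaction energy: that of a formal exchange, the cyclopropyl member's reaction run forwards and the cyanomethyl member's run backwards.

On going from the gas phase to the conductor-like model of toluene the reaction energy of the cyanomethyl member shifts by +2.5 kcal/mol, the one of the cyclopropyl member by +3.2 kcal/mol; that takes the difference from +2.4 kcal/mol to +3.1 kcal/mol: a change of 0.7 kcal/mol.

Within the class (182 counted pairs from 134 reactions), signs aside, the median is 3.0 kcal/mol for a reaction energy's shift and 0.3 kcal/mol for a difference's change, and 0.6 kcal/mol bounds the change in eight pairs out of ten; a lower member is named in the gas phase in 102 pairs; in the conductor-like model of toluene that member stays lower in 95, gives way in none, and the call is too close in 7; this pair is one of the pairs counted for the class.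

Looking ahead to the next pair of this class, no correction is applied: the difference in the gas phase is taken over in the conductor-like model of toluene, and eight times out of ten that misses by 0.6 kcal/mol or less; of the 102 ranked pairs the ranking survives in 95; single reaction energies are shifted at least twice as much, 3.0 kcal/mol against 0.3 kcal/mol in the median; the counts compare one setting with the other and give no verdict on the continuum model.

This pair's own difference changes by 0.7 kcal/mol between the two settings, outside the rule's 0.6 kcal/mol; and the cyanomethyl member keeps the lower reaction energy from the gas phase to the conductor-like model of toluene.

How often such an estimate holds was counted on some computed cases of the class; for further cases it may hold less often.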